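Start with the groups on the reacting atoms, and read them off the reaction as drawn: `C[C:5](=[CH2:6])/[CH:4]=[CH:3]/Cl.N#C[C:1]#[CH:8]>>C[C:5]1=[CH:4][C@H:3](Cl)[CH:8]=[C:1](C#N)[CH2:6]1`. As drawn, from left to right, this step is a Diels-Alder reaction with an alkyne as the dienophile.

Which molecule is which? The diene is `[CH2:6]=[C:5](C)/[CH:4]=[CH:3]/Cl`, a four-carbon chain C6, C5, C4, C3, with the double bonds C6-C5 and C4-C3 joined by the single bond C5-C4. What sits at its two ends? C6 is a methylene end with two hydrogens and no other group, while C3 carries one hydrogen and a chlorine atom. Next to C6, the inner carbon C5 carries a methyl group; next to C3, the inner carbon C4 carries one hydrogen. The dienophile is `[CH:8]#[C:1]C#N`, with the triple bond C1-C8. C1 carries the cyano group, and C8 carries one hydrogen.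

Where do the new bonds go? The labels pair C6 with C1 and C3 with C8: C6-C1 forms and C3-C8 forms, two new carbon-carbon bonds. In the same step C6-C5 drops to a single bond, C4-C3 drops to a single bond, and C5-C4 rises to a double bond. C1-C8 is drawn triple in the alkyne and double in the product. At the saddle point the reacting atoms form a ring of six atoms.

What is new in the product `C[C:5]1=[CH:4][C@H:3](Cl)[CH:8]=[C:1](C#N)[CH2:6]1`? A ring of six carbons closed by those two bonds, in which C3 is now a stereocentre bearing the chlorine and a hydrogen, C1 bears the cyano group on one ring double bond, and C5 bears the methyl group on the other.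

Barriers from the separated molecules, in electronic energy, in the gas phase, on geometries optimised at B3LYP-D3(BJ)/def2-SVP. This step's barrier reads 14.1 kcal/mol at B3LYP-D3(BJ)/def2-SVP and 19.9 kcal/mol at ωB97M-V/def2-TZVP, a move by +5.8 kcal/mol. Over 78 steps of the class, computed alike, that change has a median of +5.5 kcal/mol; its middle eight tenths run from +3.9 kcal/mol to +7.8 kcal/mol: this step lies inside that span. In eight of ten or more of these steps the class's median, added to the barrier at B3LYP-D3(BJ)/def2-SVP, gave the barrier at ωB97M-V/def2-TZVP to within 2.3 kcal/mol: on a next step of the class computed alike allow for that much. Held against this step: the sum, 19.6 kcal/mol, lies 0.3 kcal/mol from the barrier at ωB97M-V/def2-TZVP, 19.9 kcal/mol: inside the allowance.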